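`Clc1cc[n:4]cc1.CC[S@@+:7](C)[CH3:1]`

I start with the bonds. N4-C1 has to form and C1-S7 has to break. Here is the step: `Clc1cc[n:4]cc1.CC[S@@+:7](C)[CH3:1]>>Clc1cc[n+:4]([CH3:1])cc1.CC[S:7]C`. The step drawn here, read from left to right, is a bimolecular transfer of an alkyl group from an onium salt to an azine.

Now I read the structures one at a time. The azine is `Clc1cc[n:4]cc1`: a six-membered ring of five carbons and one nitrogen, N4, with a chlorine on the ring carbon straight across from N4. N4 has two ring neighbours and carries no formal charge. The cation of the onium salt is `CC[S+:7](C)[CH3:1]`. Its centre is S7, bonded to three carbon groups: one ethyl group and two methyl groups. S7 bears the positive charge. One of the two methyl groups holds C1, the carbon that changes partner.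

On the right I find `[CH3:1][n+:4]1ccc(Cl)cc1` and `CC[S:7]C`. The ring now has C1 on N4, and N4 bears the positive charge. The sulfide has S7 with its ethyl group and its other methyl group, and S7 is neutral. C1 has three hydrogens on both sides. C1 is the atom that both changing bonds share.

Now I need numbers, and I fix what they mean. What follows is electronic energy at B3LYP-D3(BJ)/ma-def2-SVP (with p functions on hydrogen) in a conductor-like polarizable continuum model of acetonitrile wherever nothing else is named, with each barrier counted from the complex of the two partners; the geometries were optimised in that medium too. Also, by bond order is meant the Wiberg bond order in the IAO basis, by charge the IAO charge.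

I look at C1 and its two neighbours, N4 and S7. At 23% of the stretch of the path in which the bonds change the electronic energy at B3LYP-D3(BJ)/ma-def2-SVP (with p functions on hydrogen) in a conductor-like polarizable continuum model of acetonitrile is 14.5 kcal/mol above the complex of the two partners, with N4-C1 at 2.30 Å (bond order 0.14), C1-S7 at 2.08 Å (0.78).

Where does the transition state lie? The transition state comes at 47% of the stretch of the path in which the bonds change, and judged by how far the bond changes have come, the transition state is central.

How high is the barrier? The calculation has a 20.2 kcal/mol barrier in electronic energy above the complex of the two partners at B3LYP-D3(BJ)/ma-def2-SVP (with p functions on hydrogen) in a conductor-like polarizable continuum model of acetonitrile. Beside it stands a 26.5 kcal/mol barrier in electronic energy above the complex of the two partners at ωB97M-V/def2-TZVP//B3LYP-D3(BJ)/ma-def2-SVP (with p functions on hydrogen) in a conductor-like polarizable continuum model of acetonitrile.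

I note the shape of the path as a plain fact. Along the path the bonds change in one stage.

I go on along the path and read N4-C1 and C1-S7 again. At 77% of the stretch of the path in which the bonds change the electronic energy at B3LYP-D3(BJ)/ma-def2-SVP (with p functions on hydrogen) in a conductor-like polarizable continuum model of acetonitrile is 9.8 kcal/mol above the complex of the two partners, with N4-C1 at 1.76 Å (bond order 0.73), C1-S7 at 2.61 Å (0.15). The point at 77% of that stretch is not the path's end: its energy stands 20.8 kcal/mol above the minimum at the product end of the path. I get a reaction energy in electronic energy between the minima at the two ends of the path at B3LYP-D3(BJ)/ma-def2-SVP (with p functions on hydrogen) in a conductor-like polarizable continuum model of acetonitrile that comes to -11.0 kcal/mol.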